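`N#C[C:4]1(C#N)[CH2:5][N:6]1c1ccc(-c2ccncc2)cc1`

The bonds to account for are C4-C5 and N6-C5, in `N#C[C:4]1(C#N)[CH2:5][N:6]1c1ccc(-c2ccncc2)cc1>>N#C[C-:4](C#N)[N+:6](c1ccc(-c2ccncc2)cc1)=[CH2:5]`. As drawn, from left to right, this step is a ring opening of an aziridine to an azomethine ylide.

The starting molecule is neutral and carries no formal charges. Its three-membered ring is made of two carbons and one nitrogen: C4, C5 and N6. C4 carries two cyano groups and no hydrogen. C5 is a methylene carbon with two hydrogens and nothing else beyond its two ring bonds. N6 carries one substituent outside the ring, a benzene ring. That benzene ring carries a pyridine ring at the position opposite N6. The pyridine ring is attached through the carbon opposite its own nitrogen, and a single bond joins the two six-membered rings. The pyridine nitrogen stands at the end of the molecule. Both cyano groups and both six-membered rings are drawn the same on the two sides of the arrow.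

C4-C5 breaks. N6-C5 rises to a double bond. C4 stays joined to N6 by the single bond it had in the ring. No pair of atoms that stood apart in the starting molecule becomes bonded, and no second molecule takes part. The product is an open chain of C5, N6 and C4, with a methylene end on C5. N6 now bears a formal positive charge and keeps its benzene ring. C4 bears a formal negative charge and keeps its two cyano groups. The two formal charges stand on neighbouring atoms, and the product as a whole is neutral.

Geometries from B3LYP-D3(BJ)/def2-SVP; on them electronic energies in the gas phase, barriers from the reactant at its lowest located minimum. This step's barrier is 24.6 kcal/mol at B3LYP-D3(BJ)/def2-SVP and 32.7 kcal/mol at ωB97M-V/def2-TZVP: it moves by +8.1 kcal/mol. The class's own record, 57 steps computed alike: a median move of +8.1 kcal/mol, eight of ten from +7.3 kcal/mol to +8.3 kcal/mol: this step lies inside that span. What to allow for on a next step of this class computed alike: 0.8 kcal/mol around the barrier at B3LYP-D3(BJ)/def2-SVP with the class's median added, as in eight of ten or more of these steps. For this step too the sum came within the allowance: 32.7 kcal/mol, 0.0 kcal/mol from its barrier at ωB97M-V/def2-TZVP.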